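In `CC/[N:1]=[C:4](\C)[N:8](c1ccco1)[C:3](C)=O`, two nitrogens flank C4, which also carries a methyl group. N8 carries a furyl ring and an acetyl group, whose carbonyl carbon is C3. N1 carries an ethyl group and is double-bonded to C4. The reaction as drawn is `CC/[N:1]=[C:4](\C)[N:8](c1ccco1)[C:3](C)=O>>CC[N:1](/[C:4](C)=[N:8]/c1ccco1)[C:3](C)=O`. The bond C3-N1 forms and C3-N8 breaks. N8-C4 rises to a double bond, and C4-N1 drops to a single bond.

The step drawn here, read from left to right, is a 1,3-shift of an acyl group between the two nitrogens of an amidine.

What should this cost? From the structures one would expect the lone pair of N1 to attack C3 and N8 to leave. The forecaster pictured a tight cyclic arrangement of N1, C4, N8 and C3. It reasoned that this tightness should make the climb costly. The forecaster argued that the intramolecular reach and the nucleophilic N1 should keep the cost from being extreme.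

Which end should lie lower? The forecaster reasoned that the furyl ring and the acetyl group would compete for one lone pair on N8 in the reactant. It expected a stronger amide at N1 in the product, along with an imine conjugated with the furyl ring. The forecaster concluded that the step should run downhill.

How high is the saddle point? Energies are given in electronic energy at ωB97M-V/def2-TZVP//B3LYP-D3(BJ)/def2-SVP in the gas phase, unless something else is named, and a barrier is counted from the reactant at its lowest located minimum. The calculation arrives at a barrier in electronic energy above the reactant at its lowest located minimum at ωB97M-V/def2-TZVP//B3LYP-D3(BJ)/def2-SVP in the gas phase that comes to 27.8 kcal/mol. The blind forecast of 29.0 kcal/mol for the barrier in electronic energy above the reactant at its lowest located minimum at ωB97M-V/def2-TZVP//B3LYP-D3(BJ)/def2-SVP in the gas phase was 1.2 kcal/mol too high, which counts as a hit.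

What does the kind of energy do to that figure? Next comes a barrier in electronic energy with zero-point energy above the reactant at its lowest located minimum at ωB97M-V/def2-TZVP//B3LYP-D3(BJ)/def2-SVP in the gas phase that comes to 26.6 kcal/mol. Enthalpy brings a barrier in enthalpy above the reactant at its lowest located minimum at ωB97M-V/def2-TZVP//B3LYP-D3(BJ)/def2-SVP in the gas phase that comes to 26.5 kcal/mol. The harmonic treatment then yields a barrier in free energy (harmonic, 1 atm) above the reactant at its lowest located minimum at ωB97M-V/def2-TZVP//B3LYP-D3(BJ)/def2-SVP in the gas phase that comes to 26.4 kcal/mol.

The treatment of low modes after Grimme places each vibration's entropy between that of a harmonic oscillator and that of a free rotor, closer to the rotor the softer the vibration, while zero-point energy and enthalpy stay harmonic. This treatment yields a barrier in free energy (low modes after Grimme, 1 atm) above the reactant at its lowest located minimum at ωB97M-V/def2-TZVP//B3LYP-D3(BJ)/def2-SVP in the gas phase that comes to 26.6 kcal/mol. The other standard state appears in a barrier in free energy (harmonic, 1 M) above the reactant at its lowest located minimum at ωB97M-V/def2-TZVP//B3LYP-D3(BJ)/def2-SVP in the gas phase that comes to 26.4 kcal/mol. Its partner is a barrier in free energy (low modes after Grimme, 1 M) above the reactant at its lowest located minimum at ωB97M-V/def2-TZVP//B3LYP-D3(BJ)/def2-SVP in the gas phase that comes to 26.6 kcal/mol.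

From where is the climb counted? So far the zero has been the reactant at its lowest located minimum. The minimum at the reactant end of the path is a second starting point, and from it the calculation has a barrier in electronic energy above the minimum at the reactant end of the path at ωB97M-V/def2-TZVP//B3LYP-D3(BJ)/def2-SVP in the gas phase that comes to 25.8 kcal/mol.

Where does the step lead? The two sides differ by a -4.0 kcal/mol reaction energy in electronic energy between the separate, relaxed molecules of the two sides at ωB97M-V/def2-TZVP//B3LYP-D3(BJ)/def2-SVP in the gas phase. The blind forecast of -4.0 kcal/mol for the reaction energy in electronic energy between the separate, relaxed molecules of the two sides at ωB97M-V/def2-TZVP//B3LYP-D3(BJ)/def2-SVP in the gas phase was exactly right, which counts as a hit. The path has a -4.8 kcal/mol reaction energy in electronic energy between the minima at the two ends of the path at ωB97M-V/def2-TZVP//B3LYP-D3(BJ)/def2-SVP in the gas phase. The geometry level gives a -8.6 kcal/mol reaction energy in electronic energy between the minima at the two ends of the path at B3LYP-D3(BJ)/def2-SVP in the gas phase.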